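On seeing the structures, the forecaster thought of a group transfer in which two neighbouring carbons hand one hydrogen each to the two ends of a nitroso group. As drawn, `[CH3:6][CH3:1].CC(N)(N)[N:5]=[O:7]>>[CH2:6]=[CH2:1].CC(N)(N)[NH:5][OH:7]` has four bonds to hydrogen that change. C6-H6 breaks and C1-H1 breaks on the hydrocarbon. N5-H6 forms and O7-H1 forms on the nitroso compound. The carbon that bears N5 also carries a methyl group and two amino groups. The products are `C=C` and `CC(N)(N)NO`.

The forecaster reasoned that the amino groups push electron density toward N5 and weaken the nitrogen-oxygen double bond somewhat, which should make that bond cheaper to open, but this premise is probably mistaken: a saturated carbon keeps them out of conjugation with that bond, and inductively they withdraw. It reasoned that the carbon-hydrogen bonds of the hydrocarbon are strong and unactivated, and that the alkene would carry no stabilising substituent. The overall energy balance was expected to be close to even, so the forecaster thought the barrier would be set mainly by the intrinsic cost of the cyclic rearrangement. A double hydrogen transfer from an unactivated alkane was expected to be demanding. For the geometry, the forecaster pictured oxygen as the more eager taker of hydrogen, so O7-H1 should already be fairly short while C1-H1 should be appreciably stretched. With balanced energetics, old bonds substantially broken and new bonds substantially made, the forecaster judged that the transition state would be central.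

Now the calculation, beginning with names: partner A is `[CH3:6][CH3:1]`, which bears C1, H6, H1 and C6, and partner B is `CC(N)(N)[N:5]=[O:7]`, which bears N5 and O7. At the saddle point the reacting atoms form a ring of six atoms, and the vibrational analysis yields a single imaginary frequency of 1013i cm-1. The path has a single stage. The geometry comes next, starting with the hydrogen that travels to oxygen. The optimised reactant complex has C1-H1 at 1.10 Å at the reactant end of the path, and the saddle point has C1-H1 at 1.24 Å at the transition state. The forecast of 1.38 Å for C1-H1 came out 0.14 Å too long, which counts as a hit. The same hydrogen is found with O7-H1 at 1.39 Å, on its way to O7-H1 at 0.98 Å at the product end of the path. For this contact, the blind forecast of 1.20 Å for O7-H1 at the transition state came out 0.19 Å too short. The other hydrogen shows C6-H6 at 1.51 Å and N5-H6 at 1.15 Å.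

How far has each bond come? A convention is needed here: by bond order is meant the Wiberg bond order in the IAO basis, by charge the IAO charge, at B3LYP-D3(BJ)/def2-SVP. On the side of H6, C6-H6 stands at 72% of its change in bond order at the transition state, and N5-H6 stands at 70% of its change in bond order. On the side of H1, C1-H1 stands at 39% of its change in bond order, and O7-H1 stands at 37% of its change in bond order. The guess that oxygen would be the more eager taker of hydrogen did not hold, as the transfer to nitrogen is further along. The skeleton of the ring shows a C1-C6 bond order of 1.31 and an N5-O7 bond order of 1.29. Charge moves between the molecules as well: partner A has given up 0.33 e of charge at the transition state. On average the four forming and breaking bonds stand at 55% of their change in bond order at the transition state. As to where the saddle point lies along the path, the blind forecast that the transition state would be central holds: the transition state is central.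

The energies remain, and their convention is this: barriers are counted from the complex of the two partners; unless something else is named they are given in electronic energy, in the gas phase, at ωB97M-V/def2-TZVP//B3LYP-D3(BJ)/def2-SVP. The two ends of the path are separated by a 2.6 kcal/mol reaction energy in electronic energy between the minima at the two ends of the path at ωB97M-V/def2-TZVP//B3LYP-D3(BJ)/def2-SVP in the gas phase. The cost of reaching the saddle point geometry is unevenly shared, because the electronic distortion energy of partner A at B3LYP-D3(BJ)/def2-SVP in the gas phase, 52.8 kcal/mol, is larger than that of partner B, 9.1 kcal/mol. For the height of the saddle point the computation yields a barrier in electronic energy above the complex of the two partners at ωB97M-V/def2-TZVP//B3LYP-D3(BJ)/def2-SVP in the gas phase that comes to 41.3 kcal/mol. The blind forecast of 45.0 kcal/mol for the barrier in electronic energy above the complex of the two partners at ωB97M-V/def2-TZVP//B3LYP-D3(BJ)/def2-SVP in the gas phase came out 3.7 kcal/mol too high.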